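`[H]/[N:2]=[C:4]([OH:5])\[CH:3]=[C:9](/C)N`

Student: What does it do to the barrier of this oxygen shift if the hydrogen on O5 is swapped for a methyl group?

Tutor: Start with the drawn structures. In the hydrogen member the reaction is `[H]/[N:2]=[C:4]([OH:5])\[CH:3]=[C:9](/C)N>>C[C:9](N)([OH:5])[CH:3]=[C:4]=[NH:2]`, and in the methyl member it is `[H]/[N:2]=[C:4]([O:5]C)\[CH:3]=[C:9](/C)N>>C[O:5][C:9](C)(N)[CH:3]=[C:4]=[NH:2]`. O5 sits on C4, the carbon that also carries the imine nitrogen N2. C4 is joined through C3 to C9, and C9 bears a methyl group and an amino group. The C4-O5 bond breaks and the C9-O5 bond forms, and the reacting atoms O5, C4, C3 and C9 make a ring of four atoms at the transition state. The group that varies stands on O5 itself, the atom that gives up one bond and takes on another.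

What would one expect from that alone? The forecaster pictured the migrating oxygen as partly detached from both carbons and carrying some positive character. It reasoned that a methyl group should feed electron density to that oxygen better than a hydrogen would. The forecaster also thought that the hydroxyl reactant could hold an internal contact between its acidic hydrogen and a nearby nitrogen lone pair, and that this contact would have to be given up on the way across. The forecaster judged that the extra room the methyl group needs would cost something, but it expected this cost to weigh less than the electronic help. The methyl member should then cross more easily.

Before any energy, the convention: the level is ωB97M-V/def2-TZVP//B3LYP-D3(BJ)/def2-SVP in the gas phase and the energies are given in electronic energy, unless something else is named; a barrier is counted from the minimum at the reactant end of the path. With that settled, the calculation gives a clear answer, for the barrier in electronic energy above the minimum at the reactant end of the path at ωB97M-V/def2-TZVP//B3LYP-D3(BJ)/def2-SVP in the gas phase of the methyl member lies 3.0 kcal/mol below that of the hydrogen member. On the direction, the blind forecast that the methyl member would have the lower barrier holds: the barrier in electronic energy above the minimum at the reactant end of the path at ωB97M-V/def2-TZVP//B3LYP-D3(BJ)/def2-SVP in the gas phase for the methyl member, 58.9 kcal/mol, is lower than that for the hydrogen member, 61.9 kcal/mol. On the size, the blind forecast of 2.0 kcal/mol for the gap by which the methyl member would lie below the other, both barriers taken in electronic energy above the minimum at the reactant end of the path at ωB97M-V/def2-TZVP//B3LYP-D3(BJ)/def2-SVP in the gas phase, came out 1.0 kcal/mol too small, which counts as a hit.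

Now the transition states. The changed group stands on O5. The new bond to C9 is the one to ask about, and the calculation finds that C9-O5 at the transition state of the hydrogen member, 1.73 Å, is shorter than that bond at the transition state of the methyl member, 1.77 Å. Within the hydrogen member, C9-O5 at the transition state of the hydrogen member, 1.73 Å, and C4-O5, 1.72 Å, are about the same. For how far the bonds have come, the bond orders are of Wiberg's kind, in the IAO basis, at B3LYP-D3(BJ)/def2-SVP. By that measure, C9-O5 and C4-O5 are about equally far along at the transition state of the methyl member. Across the pair, the two members are about the same in the C4-O5 distance, the share of its change in bond order that C9-O5 has made and the share of its change in bond order that C4-O5 has made, all at the transition state. As for the place along the path, the transition state is central in both members. Where the step ends is the remaining question, and the calculation finds that the reaction energy in electronic energy between the minima at the two ends of the path at ωB97M-V/def2-TZVP//B3LYP-D3(BJ)/def2-SVP in the gas phase for the hydrogen member, 24.0 kcal/mol, and that for the methyl member, 23.8 kcal/mol, are about the same.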